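`C[C-:6](C)[N+:1]([C:3](=O)O)=[CH2:8]`

A carboxylic acid group and a methylene end sit on the positively charged nitrogen N1 of the reactant, and two methyl groups sit on the neighbouring carbon C6, which carries the negative formal charge: `C[C-:6](C)[N+:1]([C:3](=O)O)=[CH2:8]>>C[C:6](C)([C:3](=O)O)[N:1]=[CH2:8]`. A carbon-carbon bond forms and a carbon-nitrogen bond breaks: this pattern the step shares with the other members of its class, steps that start from one molecule, all from a public data set, all recomputed alike. In the steps of one class the same bonds change and the same ones share an atom; the members have at most 10 non-hydrogen atoms. The reactant is an azomethine ylide, and neither molecule as drawn holds a ring. N1 has three carbon neighbours: C3 of the carboxylic acid group, C6, and C8, the methylene carbon, joined to N1 by a double bond. C3 holds a carbonyl oxygen and a hydroxyl group and bears no formal charge. C6 carries no hydrogen; its neighbours are the two methyl carbons and N1. C3 and C6 are both attached to N1 in the reactant, so the new bond joins two neighbours of one atom. The carboxylic acid group passes from nitrogen to carbon: C3-N1 breaks and C6-C3 forms in the same step. At the saddle point C3, N1 and C6 make up a three-membered ring, and C8 lies outside it. In the product, `[CH2:8]=[N:1][C:6](C)(C)[C:3](=O)O`, an imine with no formal charges, C6 is a quaternary carbon bearing the carboxylic acid group, and N1 has C6 and C8 as its two neighbours. Barriers from the minimum at the reactant end of the path, in electronic energy, in the gas phase, on geometries optimised at B3LYP-D3(BJ)/def2-SVP. From B3LYP-D3(BJ)/def2-SVP to ωB97M-V/def2-TZVP this step's barrier goes from 21.3 kcal/mol to 20.7 kcal/mol: by -0.6 kcal/mol. The 155 steps of its class computed alike show +0.3 kcal/mol in the median for that change, eight of ten between -5.1 kcal/mol and +6.3 kcal/mol: this step lies inside that span. A small median move, +0.3 kcal/mol: what counts on a next step of this class computed alike is the allowance, 6.0 kcal/mol around the barrier at B3LYP-D3(BJ)/def2-SVP with the median added: it held in eight of ten or more of these steps. This step's own barriers, 21.3 kcal/mol at B3LYP-D3(BJ)/def2-SVP and 20.7 kcal/mol at ωB97M-V/def2-TZVP, differ by 0.6 kcal/mol; with the median added the sum reads 21.6 kcal/mol and misses by 0.9 kcal/mol: within the allowance; here the barrier at B3LYP-D3(BJ)/def2-SVP taken as it is lies nearer than the sum. This step belongs to the 155 steps counted.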